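In `O=C[C@@H:3]1[N:2]2[CH2:7]C[C@@H:5]21>>O=C/[CH:3]=[N:2]/[CH:5]1C[CH2:7]1` the bonds to be made and broken are these: C5-C7 forms, C3-C5 and C7-N2 break, and C3-N2 rises to a double bond. The class of this step gathers steps that start from one molecule, drawn from two public data sets and recomputed alike, in each of which, as here, a carbon-carbon bond forms, a carbon-carbon bond breaks, a carbon-nitrogen bond breaks and a carbon-nitrogen single bond becomes a double bond. Membership goes by the changing bonds and by which of them share an atom, not by what else the molecule bears; the largest member has 10 non-hydrogen atoms. The reactant is a bicyclic amine with five ring atoms: an aziridine ring of C3, N2 and C5 is fused to an azetidine ring of N2, C7, an unlabelled methylene carbon and C5, and the two rings share the bond between N2 and C5. N2 is a tertiary nitrogen, bonded to C3, C5 and C7. C3 carries a formyl group and one hydrogen, C5 carries one hydrogen and the unlabelled methylene carbon, and C7 is a methylene carbon that links N2 to that second methylene. At the saddle point C3, N2, C7 and C5 form a ring of four atoms. The product is an imine with a new three-membered carbon ring of C5, C7 and the unlabelled methylene carbon. C3 now bears the formyl group and one hydrogen beside its double bond to N2, and N2 bears the cyclopropyl group through C5, drawn trans to the formyl group across that double bond. Electronic energies in the gas phase, barriers from the minimum at the reactant end of the path; both levels on geometries from B3LYP-D3(BJ)/def2-SVP. Between B3LYP-D3(BJ)/def2-SVP and ωB97M-V/def2-TZVP this step's barrier moves by -2.1 kcal/mol: from 65.5 kcal/mol to 63.4 kcal/mol. The class's own record, 162 steps computed alike: a median move of +2.0 kcal/mol, eight of ten from -2.4 kcal/mol to +4.5 kcal/mol: this step lies inside that span. A median move of +2.0 kcal/mol is less than the scatter around it: the allowance counts for more than the median; for a next step of this class computed alike, add the class's median to its barrier at B3LYP-D3(BJ)/def2-SVP and allow 4.4 kcal/mol either way for the barrier at ωB97M-V/def2-TZVP: the sum lay that near in eight of ten or more of the steps counted. On this step itself the barrier at B3LYP-D3(BJ)/def2-SVP lies 2.1 kcal/mol from the one at ωB97M-V/def2-TZVP; the median added brings it to 67.5 kcal/mol, 4.1 kcal/mol away: within the allowance; for this one step adding the median widens the miss. The 162 steps counted include this step.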